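Two groups sit on neighbouring carbons of a benzene ring in `FC(F)(F)c1cccc[c:4]1[N+:8]#[C-:6]>>FC(F)(F)c1cccc[c:4]1[C:6]#[N:8]`. As drawn, from left to right, this step is a rearrangement of an isocyanide to a nitrile.

On the left, ring carbon C4 carries nitrogen N8, and the ring carbon next to C4 carries a trifluoromethyl group. N8 has two neighbours and no more: C4, through a single bond, and C6, through a triple bond. N8 is drawn with a formal plus charge and C6 with a formal minus charge, so the molecule as a whole is neutral. C6 is the end of the chain and bears no substituent. The remaining four ring carbons each bear a hydrogen atom. The trifluoromethyl group has one carbon and three fluorine atoms, and none of its bonds changes in this step.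

Two bonds change, and both of them are at C4. C4-N8 breaks and C4-C6 forms. The carbon-nitrogen triple bond is drawn on both sides of the arrow, so N8 and C6 stay joined as a pair, and the pair is attached to the ring through its other end. One molecule stands on each side of the arrow, with the same atoms in both, and nothing is added or lost. C4 is the one ring atom that gets a new neighbour.

On the right, C4 bears C6, N8 is the end atom of the chain, and the two formal charges are gone.

The geometries come from B3LYP-D3(BJ)/def2-SVP; the barriers, electronic energies in the gas phase, count from the reactant at its lowest located minimum. Between B3LYP-D3(BJ)/def2-SVP and B3LYP-D3(BJ)/def2-TZVP this step's barrier moves by -2.4 kcal/mol: from 42.8 kcal/mol to 40.4 kcal/mol. That move has a median of -2.8 kcal/mol in its class (192 steps computed alike) and runs from -3.4 kcal/mol to -2.5 kcal/mol in eight of ten: this step lies over the upper end of that span. For a next step of this class computed alike: add the class's median to the barrier at B3LYP-D3(BJ)/def2-SVP and allow for 0.6 kcal/mol: so near the sum came to the barrier at B3LYP-D3(BJ)/def2-TZVP in eight of ten or more of these steps. Held against this step: the sum, 40.0 kcal/mol, lies 0.4 kcal/mol from the barrier at B3LYP-D3(BJ)/def2-TZVP, 40.4 kcal/mol: inside the allowance.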